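What happens to the bonds in this step, and how far does its barrier depend on the kind of calculation?

Here is the reaction as drawn: `C[N:5]([CH3:1])[CH:8](C)[N:2](C)C>>C/[N:5]=[CH:8]/C.C[N:2](C)[CH3:1]`.

Sorted by what happens to the bonds, this step stands with steps that start from one molecule, from a public data set, recomputed alike, in which likewise a carbon-nitrogen bond forms, two carbon-nitrogen bonds break and a carbon-nitrogen single bond becomes a double bond. In the steps of one class the same bonds change and the same ones share an atom; the members have at most 10 non-hydrogen atoms.

The bonds to settle are these: C1-N2 forms, C1-N5 and C8-N2 break, and C8-N5 rises to a double bond. The reactant is a diamine in which one carbon, C8, carries both amino nitrogens, N2 and N5, along with a methyl group and a hydrogen. N2 bears two methyl groups. N5 also bears two methyl groups, and one of them is C1, the carbon that passes from N5 to N2. As drawn, the two dimethylamino groups are identical, and only the labels tell them apart. At the saddle point, C1, N2, C8 and N5 form a ring of four atoms. The products are two molecules: an imine, with the new double bond between C8 and N5, where C8 bears a methyl group and a hydrogen, N5 a single methyl group, and the two methyl groups are drawn trans across the double bond; and trimethylamine, in which N2 bears C1 as its third methyl group.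

Gas phase, electronic energies, barriers from the minimum at the reactant end of the path; the geometries come from B3LYP-D3(BJ)/def2-SVP. At B3LYP/def2-SVP this step's barrier is 85.6 kcal/mol, at B3LYP-D3(BJ)/def2-SVP 84.6 kcal/mol: a move by -1.0 kcal/mol. The 162 steps of its class computed alike show -0.7 kcal/mol in the median for that change, eight of ten between -1.6 kcal/mol and +0.2 kcal/mol: this step lies inside that span. The class's median move, -0.7 kcal/mol, is smaller than the allowance, so it is the allowance that counts; take the barrier at B3LYP/def2-SVP of a next step computed alike and add the median of its class; the barrier at B3LYP-D3(BJ)/def2-SVP should lie within 0.9 kcal/mol of that: in the class itself that held for eight of ten or more of the steps. If nothing is added, this step's barrier at B3LYP/def2-SVP is 1.0 kcal/mol off the one at B3LYP-D3(BJ)/def2-SVP; adding the median gives 84.9 kcal/mol and leaves 0.3 kcal/mol: within the allowance. This step belongs to the 162 steps counted.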